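In `CC(=O)[CH:5]=[N+:6]=[N-:8].COC[C:7](C)=[S:4]>>COC[C@@:7]1(C)[N:8]=[N:6][C@H:5](C(C)=O)[S:4]1` the bonds that have to be made are C5-S4 and N8-C7, and no bond is broken outright. The step drawn here, read from left to right, is a 1,3-dipolar cycloaddition of a diazo compound to a thiocarbonyl group. The molecule `CC(=O)[CH:5]=[N+:6]=[N-:8]` is a diazo ketone: C5 carries one hydrogen and an acetyl group and is doubly bonded to N6, and N6 is doubly bonded to the terminal nitrogen N8. Formal charges stand on these two nitrogens, positive on N6 and negative on N8. The molecule `COC[C:7](C)=[S:4]` is a thioketone whose carbon C7 is doubly bonded to S4 and carries a methyl group and a methoxymethyl group. C5-N6 drops to a single bond, and S4-C7 drops to a single bond. The product `COC[C@@:7]1(C)[N:8]=[N:6][C@H:5](C(C)=O)[S:4]1` has a ring of five atoms, in sequence S4, C5, N6, N8 and C7, and it bears no formal charges. C5 and C7 are stereocentres as drawn. At the saddle point the carbonyl group on C5 is s-cis, its oxygen on the same side of its bond to C5 as the double bond C5-N6. Each barrier stands above the separated molecules; the level is B3LYP-D3(BJ)/def2-SVP throughout, and the kind of energy is electronic; nothing was optimised in a solvent model: the gas-phase geometries are kept, and the energy in such a model is computed on them as they are. In a conductor-like polarizable continuum model of acetonitrile this step's barrier is 6.8 kcal/mol; in the SMD (solvation model based on density) continuum model of acetonitrile it is 6.5 kcal/mol; the shift with the change of model is -0.3 kcal/mol. Across the 48 steps counted in this class, eight of ten shifts lie from -0.9 kcal/mol to -0.1 kcal/mol, around a median of -0.6 kcal/mol; this step, itself counted, lies within that span. For a further step that belongs to this class, to get the barrier in the SMD model of acetonitrile, take 0.6 kcal/mol off the one in the conductor-like model of acetonitrile, the margin being 0.5 kcal/mol (so far does the span reach from its median); no error of a continuum model is in that margin, only the spread of the shift; with 0.5 kcal/mol of margin on 0.6 kcal/mol, eight cases of ten share the sign of the shift, while its size runs from -0.9 kcal/mol to -0.1 kcal/mol. For the step at hand, 6.8 kcal/mol less 0.6 kcal/mol gives 6.2 kcal/mol; computed in the SMD model of acetonitrile, the barrier is 6.5 kcal/mol; the gap, 0.3 kcal/mol, lies inside the margin; with nothing taken off the gap would be the same, 0.3 kcal/mol.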